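Begin with the groups on the reacting atoms, as drawn in `N#Cc1cccc([N:2]=[N+:3]=[N-:7])c1.N#C[C:8]#[C:5]C#N>>N#Cc1cccc(-[n:2]2[n:3][n:7][c:5](C#N)[c:8]2C#N)c1`. What do you see? N2 carries a benzene ring, and that ring has a cyano group meta to N2. N7 stands at the free end of the azide chain, with N3 between it and N2. C5 and C8 are joined by a triple bond, and each of them bears one cyano group. Which bonds must form? You can read that off the product: N2-C8 forms and N7-C5 forms.

The step drawn here, read from left to right, is a 1,3-dipolar cycloaddition of an azide to an alkyne.

What would you forecast from the drawing alone? The forecaster reasoned that the two cyano groups on the triple bond should lower the barrier. It expected the cyano group on the ring to weaken that help somewhat. The forecaster also thought that the azide would have to bend to reach the saddle point. For the end of the path, two strong new bonds would replace one pi bond of the alkyne and one of the azide. The forecaster judged that the new ring should outweigh what the azide gives up.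

So how high is the barrier? The setting, unless another is named: electronic energy, ωB97M-V/def2-TZVP//B3LYP-D3(BJ)/def2-SVP, the gas phase, with a barrier measured from the separated molecules. For this step the calculation gives a 17.6 kcal/mol barrier above the separated molecules, in electronic energy at ωB97M-V/def2-TZVP//B3LYP-D3(BJ)/def2-SVP in the gas phase. On the height of the climb, the blind forecast of 14.0 kcal/mol for the barrier in electronic energy above the separated molecules at ωB97M-V/def2-TZVP//B3LYP-D3(BJ)/def2-SVP in the gas phase was 3.6 kcal/mol too low.

What if you change the method of calculation? Level after level on the same structures (the saddle point and the minima on both sides, from B3LYP-D3(BJ)/def2-SVP), the barrier in electronic energy above the separated molecules in the gas phase reads 13.8 kcal/mol at B3LYP-D3(BJ)/def2-SVP, 16.6 kcal/mol at M06-2X/6-31G(d), 17.2 kcal/mol at ωB97X-D/def2-SVP and 17.6 kcal/mol at ωB97M-V/def2-TZVP. Now compare two of those with the reference. With B3LYP-D3(BJ)/def2-SVP as the reference, M06-2X/6-31G(d)//B3LYP-D3(BJ)/def2-SVP gives a barrier, counted from the separated molecules, that is 2.8 kcal/mol higher, in electronic energy in the gas phase. And the next one? With B3LYP-D3(BJ)/def2-SVP as the reference, ωB97X-D/def2-SVP//B3LYP-D3(BJ)/def2-SVP gives a barrier, counted from the separated molecules, that is 3.4 kcal/mol higher, in electronic energy in the gas phase.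

Where does the step lead? It leads to `N#Cc1cccc(-n2nnc(C#N)c2C#N)c1`. The step shows a reaction energy of -65.7 kcal/mol between the minima at the two ends of the path, in electronic energy at ωB97M-V/def2-TZVP//B3LYP-D3(BJ)/def2-SVP in the gas phase. You also find a reaction energy of -58.2 kcal/mol between the minima at the two ends of the path, in electronic energy at B3LYP-D3(BJ)/def2-SVP in the gas phase. The two sides show a reaction energy of -69.0 kcal/mol between the separate, relaxed molecules of the two sides, in electronic energy at ωB97M-V/def2-TZVP//B3LYP-D3(BJ)/def2-SVP in the gas phase. As for the energy of the step as a whole, the blind forecast of -57.0 kcal/mol for the reaction energy in electronic energy between the separate, relaxed molecules of the two sides at ωB97M-V/def2-TZVP//B3LYP-D3(BJ)/def2-SVP in the gas phase was 12.0 kcal/mol too high.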